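The forecaster had before it only the drawn structures of the reactant `[H]/N=N/C12CN1C(C)=N2` and the product `[H]/N=N/C1=NC(C)=NC1`, the list of bonds that change, and the method to be used; no energy, no distance and no bond order of the path was available to it. The labelled reaction is `[H]/N=N/[C:1]12C[N:9]1[C:2](C)=[N:6]2>>[H]/N=N/[C:1]1=[N:6][C:2](C)=[N:9]C1`. What can be read from the drawing is this. In the reactant C1 is a saturated carbon bearing the diazenyl group, a ring methylene, N6 and N9, and it belongs to a three-membered ring made of C1, the methylene carbon and N9. N9 is also bonded to C2, the carbon that carries the methyl group and is drawn with a double bond to N6. In the step C1-N9 breaks. C1-N6 rises to a double bond, C2-N6 drops to a single bond, and C2-N9 rises to a double bond. The product is a single five-membered ring.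

The forecaster reasoned that the stretching of C1-N9 would be assisted from both ends. It thought that N6 could push electron density toward C1 as the bond lengthened, and that N9 could take up the developing lone pair and pass it into the neighbouring pi system. The diazenyl group was expected to stabilise whatever positive or radical character might develop at C1. The forecaster argued that these effects should bring the barrier below that of a plain aziridine, but that the bond would still have to be largely broken before the new pi bonds paid back. It expected a strongly exothermic step and a transition state that should therefore not lie very late. The forecaster judged that the electronic reorganisation would nevertheless demand considerable lengthening of the bond, and it concluded that the transition state would be central.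

Turning to the computed path, the path runs in one stage, and the saddle point has a single imaginary frequency of 455i cm-1. The geometry of the breaking bond comes first: the optimised structures show a C1-N9 distance of 1.51 Å at the reactant end of the path and a C1-N9 distance of 1.93 Å at the transition state. On this distance, the forecast of 2.05 Å for C1-N9 came out 0.12 Å too long, which counts as a hit. For the energies a convention is needed: what follows is electronic energy at ωB97M-V/def2-TZVP on geometries from B3LYP-D3(BJ)/def2-SVP in the gas phase wherever nothing else is named, with each barrier counted from the minimum at the reactant end of the path. The calculation gives an 18.2 kcal/mol barrier in electronic energy above the minimum at the reactant end of the path at ωB97M-V/def2-TZVP//B3LYP-D3(BJ)/def2-SVP in the gas phase. The blind forecast of 25.0 kcal/mol for the barrier in electronic energy above the minimum at the reactant end of the path at ωB97M-V/def2-TZVP//B3LYP-D3(BJ)/def2-SVP in the gas phase came out 6.8 kcal/mol too high. The step ends with a reaction energy of -52.1 kcal/mol in electronic energy between the minima at the two ends of the path at ωB97M-V/def2-TZVP//B3LYP-D3(BJ)/def2-SVP in the gas phase.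

The remaining question is how far the bonding has changed at the saddle point. Here bond orders are Wiberg bond orders in the IAO basis and charges are IAO charges, at B3LYP-D3(BJ)/def2-SVP. The breaking bond appears as C1-N9 with a bond order of 0.40 at the transition state, and C1-N9 has made 61% of its change in bond order. Around the amidine unit the analysis finds C1-N6 with a bond order of 1.10, C2-N6 with a bond order of 1.43 and C2-N9 with a bond order of 1.27. As to the position along the path, the blind forecast that the transition state would be central does not hold: the transition state is late.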